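`C=[C:7]=[O:5].C[C:6](=O)[NH2:8]`

The bonds to make and break are named by the labels N8, C7, C6 and O5 in `C=[C:7]=[O:5].C[C:6](=O)[NH2:8]>>C=[C:7]([O:5][C:6](C)=O)[NH2:8]`. In this step a carbon-nitrogen bond forms, a carbon-oxygen bond forms, a carbon-nitrogen bond breaks and a carbon-oxygen double bond becomes a single bond; the steps of its class, steps that start from two molecules, taken from a public data set and computed anew, all share this pattern of bonds between the same elements. The sorting looks at the changing bonds and at which of them share an atom, at nothing beyond in the molecules; the members hold up to 10 non-hydrogen atoms. One molecule is ketene, `C=[C:7]=[O:5]`. Its C7 stands between two double bonds, one to a methylene carbon and one to O5, and carries no hydrogen. The other molecule is acetamide, `C[C:6](=O)[NH2:8]`. Its C6 bears a methyl group, a carbonyl oxygen and N8, and N8 is an amino nitrogen with two hydrogens on it. N8-C7 is a new bond from that nitrogen to the ketene carbon that bears the oxygen. C6-O5 is also new: it ties the ketene oxygen to the carbonyl carbon of acetamide. C6-N8 breaks, and that takes the nitrogen off the carbonyl carbon. C7-O5 drops to a single bond. C6, N8, C7 and O5 are the reacting atoms, and at the saddle point they form a ring of four atoms. The two molecules end as one, `C=[C:7]([NH2:8])[O:5][C:6](C)=O`. New in it is the oxygen link: O5 joins C7 to C6, C6 bears O5 in place of N8, and C7 bears N8 as an amino group beside its double bond to the methylene carbon. In this class two molecules meet at the saddle point; its barriers here are measured from the separated molecules, at B3LYP-D3(BJ)/def2-SVP, on that level's own geometries and harmonic frequencies, each gas ideal at 1 atm, 298.15 K. The Gibbs free energy of activation is the electronic barrier plus the changes in zero-point energy and thermal enthalpy, plus the entropy term, which is minus the temperature times the change in entropy. For this step the calculation gives 25.7 kcal/mol in electronic energy and 41.8 kcal/mol in free energy: its correction is +16.1 kcal/mol. +14.4 kcal/mol is the entropy term by itself: where two molecules moved and turned freely, one unit does so at the saddle point, and the rest has become vibration. 120 steps of the class are counted: their median correction is +14.0 kcal/mol, and four of five run from +11.8 kcal/mol to +15.4 kcal/mol; this step's correction lies over that range. To estimate a further step of this class, add 14.0 kcal/mol to its electronic barrier and expect to be within 2.2 kcal/mol, as for at least four in five counted steps. This step's own sum, 39.7 kcal/mol, misses the computed 41.8 kcal/mol by 2.1 kcal/mol: inside the margin; the margin is the longer of that range's two sides from the median, so a step beyond the end nearer the median can still lie inside it.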